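`Cc1ccc([N:2]=[N+:4]=[N-:1])cc1.C[C:3]1=[CH:7]C1`

Which bonds have to be made and broken, and between which of N1, N2, N4, C3 and C7? Read them off the reaction as drawn: `Cc1ccc([N:2]=[N+:4]=[N-:1])cc1.C[C:3]1=[CH:7]C1>>Cc1ccc([N:2]2[N:4]=[N:1][C@H:7]3C[C@@:3]23C)cc1`. As drawn, from left to right, this step is a 1,3-dipolar cycloaddition of an azide to an alkene.

What do you have on the left? One molecule is `Cc1ccc([N:2]=[N+:4]=[N-:1])cc1`, a benzene ring with a methyl group para to an azide chain. N2 is the nitrogen on the ring, N4 is the middle nitrogen with the formal plus charge, and N1 is the end nitrogen with the formal minus charge. The other molecule is `C[C:3]1=[CH:7]C1`, a three-membered carbon ring with a double bond between C3 and C7. C3 bears a methyl group, C7 bears one hydrogen, and the third ring atom is a methylene carbon.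

And on the right? You have one molecule, `Cc1ccc([N:2]2[N:4]=[N:1][C@H:7]3C[C@:3]32C)cc1`. Two bonds are new: N2-C3 forms and N1-C7 forms. What is gone? N2-N4 drops to a single bond, C3-C7 drops to a single bond, and both formal charges disappear. The new bond from N2 ends on the carbon with the methyl group, and the new bond from N1 ends on the carbon with the hydrogen. You can now trace a five-membered ring through N2, N4, N1, C7 and C3, and it shares C3-C7 with the three-membered ring.

Reaction energies are differences between the separate, relaxed molecules of the two sides; one set of geometries, optimised at B3LYP-D3(BJ)/def2-SVP, serves both levels; all energies are electronic energies in the gas phase. For this step the calculation gives a reaction energy of -50.9 kcal/mol at B3LYP-D3(BJ)/def2-SVP and of -44.5 kcal/mol at B3LYP-D3(BJ)/def2-TZVP; the shift is +6.4 kcal/mol. Within the class, over 636 counted steps, the shift has its median at +6.8 kcal/mol; +6.1 kcal/mol to +8.1 kcal/mol holds eight of ten; this step, one of those counted, lies inside that span. On a further step of the class, the reaction energy at B3LYP-D3(BJ)/def2-TZVP is estimated as the one at B3LYP-D3(BJ)/def2-SVP plus 6.8 kcal/mol, give or take 1.3 kcal/mol (how far the span above reaches from its median); that margin is on the change of level alone. For this step the rule yields -50.9 kcal/mol plus 6.8 kcal/mol, that is -44.1 kcal/mol; the value computed at B3LYP-D3(BJ)/def2-TZVP is -44.5 kcal/mol, a gap of 0.4 kcal/mol, inside the margin.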